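`CC[C:6](=[O:2])[Si:7](C)(C)C`

Three groups sit on the carbonyl carbon C6 of the reactant in `CC[C:6](=[O:2])[Si:7](C)(C)C>>CC[C:6][O:2][Si:7](C)(C)C`: an ethyl group, the oxygen O2 and a trimethylsilyl group joined through Si7. As drawn, from left to right, this step is a 1,2-shift of silicon from carbon to oxygen in an acylsilane. The reactant thus has a propanoyl unit bound directly to silicon. The neighbour of C6 on the carbon side is the methylene end of the ethyl group, and that group ends in a methyl group. Si7 bears three methyl groups, and these stay on Si7 from one side of the arrow to the other. O2 is terminal in the reactant: its one neighbour is C6, joined by a double bond. In the product O2 has two neighbours, C6 and Si7, each joined by a single bond, and it forms the bridge between the carbon chain and the silicon. C6 carries no hydrogen in either structure. In the product it holds two bonds, one to the ethyl group and one to O2, so it is drawn as a carbene carbon bearing an ethyl group and a trimethylsilyloxy group. Three bonds change. Si7-O2 forms, a new bond between the silicon and the oxygen. Si7-C6 breaks, and the link between the silicon and the carbonyl carbon is lost. C6-O2 drops to a single bond, and C6 and O2 remain joined in both structures. The silicon atom therefore changes one partner and keeps its count of four bonds: three to methyl groups and a fourth, to C6 in the reactant and to O2 in the product. As drawn, the bond from C6 to the methylene carbon stands on both sides, and so do all the carbon-hydrogen bonds. Both structures hold six carbons, one oxygen, one silicon and fourteen hydrogens, and neither carries a formal charge, so the step is an isomerisation of one molecule with no second partner. Three atoms carry every change in bonding: C6, O2 and Si7. A bond's progress is the share made of its change in Wiberg bond order from end to end of the path; the energies, electronic, in the gas phase, at B3LYP-D3(BJ)/def2-SVP, count from the minimum at the reactant end of the path. This step's barrier is 36.5 kcal/mol and its reaction energy +29.5 kcal/mol. At the saddle point Si7-O2 measures 1.87 Å (bond order 0.41) and Si7-C6 measures 2.05 Å (bond order 0.47). The 50 steps of its class, computed alike, have a median of 56% for how far the two forming and breaking bonds have come at the saddle point, and eight of ten lie between 50% and 62%; here it is 52% on the mean: this step lies inside that span. Cut in two at their median reaction energy, +32.5 kcal/mol, these steps part so: the less uphill half has its saddle points at a median of 51%, the other half at 58%: in this class the bonds have come less far at the saddle points of the less uphill steps; this step is of the less uphill half. Three classes, computed alike and ordered by their median reaction energies, each with that median and, behind it, the median of how far the bonds have come at its saddle points: a 1,3-dipolar cycloaddition of a nitrile oxide to a nitrile, 59 steps: -52.5 kcal/mol, 21%; a 1,3-dipolar cycloaddition of a diazo compound to an imine, 53 steps: -14.6 kcal/mol, 37%; this step's class, 50 steps: +32.5 kcal/mol, 56%. Eight of ten or more of the steps of this step's class keep within 6 points of its median; allow for as much on a next step of the class; less far the less uphill that next step is.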